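`O=[C:6]=[CH:1]/[CH:4]=[CH:3]\[CH:9]=[CH:8]\c1ccccn1`

The bond to make is C6-C8, and the five bonds of the chain running from C6 through C1, C4, C3 and C9 to C8 change their order, as this drawing has it: `O=[C:6]=[CH:1]/[CH:4]=[CH:3]\[CH:9]=[CH:8]\c1ccccn1>>O=[C:6]1[CH:1]=[CH:4][CH:3]=[CH:9][C@@H:8]1c1ccccn1`. The step drawn here, read from left to right, is a six-electron ring closure of a dienylketene to a cyclohexa-2,4-dienone.

The reactant is an open chain of six carbons with a pyridine ring at one end and the ketene oxygen at the other. C6 is the ketene carbon: it bears the oxygen, carries no hydrogen and is doubly bonded to C1. C1, C4, C3 and C9 each bear one hydrogen and nothing else beyond the chain. The chain also holds two carbon-carbon double bonds, C4-C3 and C9-C8. The single bond C3-C9 stands between them, and the single bond C1-C4 joins C4 to C1. The C4-C3 double bond is drawn with C1 and C9 on the same side; the C9-C8 double bond is drawn with C3 and the pyridine ring on opposite sides. C8 bears one hydrogen and the pyridine ring, attached through the ring carbon next to the ring nitrogen. That nitrogen carries no hydrogen and no charge as drawn, and no bond of the pyridine ring changes.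

C6 and C8 are the two ends of the chain, so a bond between them closes a ring. C6-C1, C4-C3 and C9-C8 each drop to a single bond, and C1-C4 and C3-C9 each rise to a double bond. The product has a new six-membered carbon ring: C6 is now a ketone carbon bonded to C8, and C8 is a stereocentre bearing its hydrogen and the pyridine ring.

Electronic energies in the gas phase, barriers from the reactant at its lowest located minimum; both levels on geometries from B3LYP-D3(BJ)/def2-SVP. From M06-2X/def2-TZVP to ωB97M-V/def2-TZVP this step's barrier goes from 14.3 kcal/mol to 13.2 kcal/mol: by -1.1 kcal/mol. The 63 steps of its class computed alike show -0.7 kcal/mol in the median for that change, eight of ten between -1.1 kcal/mol and -0.5 kcal/mol: this step lies at the lower edge of that span. The barrier at M06-2X/def2-TZVP with the class's median added came within 0.4 kcal/mol of the barrier at ωB97M-V/def2-TZVP in eight of ten or more of these steps: allow for as much on a next step of the class. Held against this step: the sum, 13.6 kcal/mol, lies 0.4 kcal/mol from the barrier at ωB97M-V/def2-TZVP, 13.2 kcal/mol: inside the allowance.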